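How high is the barrier for this step? Start with the drawing, then see what sits on the metal.

`[Pd+:3]<-1(<-[P:5](c2ccccc2)(c2ccccc2)CCC[P:4]1(c1ccccc1)c1ccccc1)[CH2:1][CH2:6]c1c2ncn(C[C@H]3c4ccccc4[C@@H](CO)C3)c2ncn1>>[PdH+:3]<-1<-2(<-[CH2:1]=[CH:6]1c1ncnc3n(C[C@H]4c5ccccc5[C@@H](CO)C4)cnc31)<-[P:4](CCC[P:5]2(c1ccccc1)c1ccccc1)(c1ccccc1)c1ccccc1`

What happens here is the loss of a beta hydrogen from a cationic palladium alkyl to the metal. Arrows mark ligand atoms that lend electrons to the metal, and neighbouring carbons with arrows are held side-on as one unit. OrbMol v2 (a neural network potential) provided both geometries and energies. At the start Pd3 holds bis(diphenylphosphino)propane. Pd3 also holds C1 through a single bond, and C1-C6 runs on to the carbon bearing the purine. That purine carries, through a ring nitrogen, a methylene link to an indane with a hydroxymethyl group. The drawing omits it, but at the start H6 and C6 are already held by Pd3, an agostic contact. As drawn, Pd3-H6 forms, and C6-H6 breaks; C6 joins Pd3 as part of the bound alkene. The system is a singly charged cation, taken without a counterion. On Pd3, C1 lies opposite P5 at the start and the former H6 opposite P4 at the end, and no rearranged form was examined.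

Working from the structures, the kind of step and a remark on the starting form, with no number in hand, the forecaster judged the start to be far along the path already, with C6-H6 stretched and leaning on the cationic metal. It reasoned that the wide-bite chelate stayed on, that no ligand had to leave and that the site for H6 was already open, so the barrier had to be small, with little reorganisation beyond rotation of the C1-C6 unit into the coordination plane. It placed P4 opposite the agostic hydrogen and P5 opposite C1, and thought P4 would limit how far the bond from Pd3 to H6 shortened early. It saw the electron-poor purine on C6 pulling two ways: a poor carrier of positive charge weakened the agostic donation, while conjugation with the forming alkene helped the product, and it took these to cancel roughly, with the first perhaps adding a little to the barrier. It set aside the remote substituent, its hydroxyl being far from the metal. At the transition state it pictured the bond from Pd3 to H6 as almost a finished hydride bond, and C6-H6 as largely broken.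

Now for the calculation, energies first and distances after. OrbMol v2 aims to copy ωB97M-V/def2-TZVPD; a small network taught at that level on similar steps corrected the electronic energies. The electronic energies contain no zero-point energy, while a hydrogen moves in this step. Gas-phase electronic energy is meant, counted from the starting minimum, save where noted. The path passes through a saddle point 2.9 kcal/mol above the start in electronic energy. A single initial conformer lies behind the barrier. On the barrier in electronic energy the forecaster said 5.0 kcal/mol, which is 2.1 kcal/mol too high. The end lies 1.0 kcal/mol below the start in electronic energy. One barrier of the step, forward or back, is near the error of the method. The correction enters the electronic energy only, and the thermal terms are the potential's own. The step carries a free energy barrier of 2.5 kcal/mol at 298 K and one atmosphere (low modes treated after Grimme). In free energy at 298 K, the end minus the start is -1.4 kcal/mol.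

How far has the hydrogen travelled at the top? C6-H6 is 1.19 Å at the outset and 1.64 Å at the top. On C6-H6 at the transition state the forecaster offered 1.55 Å, which is 0.09 Å too short. Pd3-H6 runs from 1.59 Å at the top to 1.57 Å at the finish. On Pd3-H6 at the saddle point the forecaster gave 1.62 Å, which is 0.03 Å too long.

What do the carbons do meanwhile? At the outset Pd3-C6 is 2.29 Å, at the top 2.25 Å. Pd3-C1 passes from 2.03 Å through 2.15 Å at the top to 2.30 Å. C1-C6 goes from 1.49 Å at the outset to 1.41 Å at the top and to 1.36 Å at the finish.

And how does the chelate respond? At the outset Pd3-P4 is 2.25 Å, at the top 2.32 Å, at the finish 2.36 Å. Pd3-P5 goes from 2.35 Å at the outset to 2.29 Å at the top and to 2.24 Å at the finish. The angle C1-Pd3-P4 reads 97° at the top, against 97° at the outset and 88° at the finish.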